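`[C-:1]#[O+:2].C[N:9](N)[C:4]#N`

Bonds to make and break, C1-C4, N9-C1 and N9-C4, can all be read off the drawn reaction: `[C-:1]#[O+:2].C[N:9](N)[C:4]#N>>C[N:9](N)[C:1](=[O:2])[C:4]#N`. The steps of one class all share one pattern of changing bonds between the same elements; in this step a carbon-carbon bond forms, a carbon-nitrogen bond forms, a carbon-nitrogen bond breaks and a carbon-oxygen triple bond becomes a double bond; the members are steps that start from two molecules, taken from a public data set and computed anew. The sorting looks at the changing bonds and at which of them share an atom, at nothing beyond in the molecules; the members hold up to 10 non-hydrogen atoms.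

The small partner is carbon monoxide, `[C-:1]#[O+:2]`, drawn with a formal negative charge on C1 and a formal positive charge on O2. C1 has O2 as its one neighbour. The other partner, `C[N:9](N)[C:4]#N`, is a hydrazine with a cyano group on one nitrogen. Its N9 carries three groups: a methyl group, an amino group and the cyano carbon C4. C4 holds a triple bond to the unlabelled cyano nitrogen, and N9-C4 is its one link to the rest of the molecule. The carbon of carbon monoxide enters between N9 and C4: N9-C4 breaks, while N9-C1 and C1-C4 are the new bonds. In the product, `C[N:9](N)[C:1](=[O:2])[C:4]#N`, C1 is a carbonyl carbon bearing O2, N9 and C4, N9 bears C1 in place of C4, and the formal charges are gone. At the saddle point three of the four labelled atoms form a ring, and the other labelled atom lies outside it.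

Both barriers are electronic energies in the gas phase, counted from the separated molecules, on geometries from B3LYP-D3(BJ)/def2-SVP. From B3LYP-D3(BJ)/def2-SVP to ωB97M-V/def2-TZVP this step's barrier goes from 55.2 kcal/mol to 64.4 kcal/mol: by +9.2 kcal/mol. That move has a median of +8.7 kcal/mol in its class (68 steps computed alike) and runs from +6.4 kcal/mol to +11.5 kcal/mol in eight of ten: this step lies inside that span. With the median of the class added, the barrier at B3LYP-D3(BJ)/def2-SVP met the one at ωB97M-V/def2-TZVP within 2.8 kcal/mol in eight of ten or more of the counted steps; the same sum and allowance serve for a next step computed alike. If nothing is added, this step's barrier at B3LYP-D3(BJ)/def2-SVP is 9.2 kcal/mol off the one at ωB97M-V/def2-TZVP; the class's median added gives a sum of 63.9 kcal/mol, 0.5 kcal/mol away: within the allowance. This step is one of the 68 steps counted.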